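The forecaster could see the structures, the bonds that change, the level and the medium. It could see no number of the calculation. The step in front of it was this: `[CH:8]#[N+:5][CH2-:3].COC(C[C:2]#[CH:4])OC>>COC(C[C:2]1=[CH:4][CH2:3][N:5]=[CH:8]1)OC`.

The step drawn here, read from left to right, is a 1,3-dipolar cycloaddition of a nitrile ylide to an alkyne.

Partner A is `[CH:8]#[N+:5][CH2-:3]`, which bears C3, N5 and C8, and partner B is `[CH:4]#[C:2]CC(OC)OC`, which bears C2 and C4. In the drawing, C2 carries the side chain with its two methoxy groups and C4 carries a hydrogen. C3 is the methylene end of partner A, and C8 stands at the far side of N5. Two new bonds form, C8-C2 and C3-C4. C2-C4 drops to a double bond, and so does N5-C8. The product holds a five-membered ring.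

What should the transition state look like? The forecaster reasoned that the filled orbital of partner A would be largest at C3, which is probably mistaken, since in a simple nitrile ylide that orbital is usually largest at the nitrile carbon, C8. It reasoned that this orbital would donate into the empty orbital of the triple bond. The forecaster judged the alkyne to be unactivated. The chain on C2 should make C4 the better site of attack. The forecaster concluded that C3-C4 should be clearly the shorter forming bond at the transition state, with C8-C2 considerably longer.

Where along the path should that point lie? The forecaster argued that a highly reactive dipole and a strongly exothermic step should place the transition state early, with both partners still close to their separate shapes.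

How high should the barrier stand? The forecaster reasoned that the reactivity of the dipole would keep the barrier from the complex down, and that the missing activating group on the alkyne would push it up again.

Now to the calculation, and to the shape of the path. How many stages does it have? The path runs in one stage, and its saddle point has a single imaginary frequency of 410i cm-1. Of the stretching of the two forming bonds in the imaginary mode, C8-C2 makes up 45%.

Take the new bond between C8 and C2. The ring ends up with C8-C2 at 1.48 Å at the product end of the path, and the optimised structure of the saddle region shows C8-C2 at 2.46 Å at the transition state. The forecast of 2.50 Å for C8-C2 was 0.04 Å too long, which counts as a hit.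

The bond between C3 and C4 is the next question. The closed ring has C3-C4 at 1.50 Å at the product end of the path, and the computed geometry has C3-C4 at 2.44 Å at the transition state. The forecast of 2.20 Å for C3-C4 was 0.24 Å too short. C8-C2 at the transition state, 2.46 Å, and C3-C4, 2.44 Å, are about the same.

The bond orders are of Wiberg's kind, in the IAO basis and the charges are IAO charges, at B3LYP-D3(BJ)/def2-SVP. How far have the two forming bonds come at that point? The bond order of C8-C2 at the transition state, 0.21, and that of C3-C4, 0.22, are about the same. C8-C2 stands at 19% of its change in bond order at the transition state, and C3-C4 stands at 21% of its change in bond order. On average the two forming bonds stand at 20% of their change in bond order. The blind forecast that the transition state would be early holds: the transition state is early.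

What of the bonds already present in the partners? Here the path has C2-C4 with a bond order of 2.64 at the transition state and N5-C3 with a bond order of 1.48. Between the two forming bonds the calculation has a synchronicity of 0.94 at the transition state.

The atoms come next, each at the two points of the path. The nitrile carbon C8 has -0.22 e on C8 at the reactant end of the path and -0.13 e on C8 at the transition state. The methylene end C3 has -0.27 e on C3 at the reactant end of the path and -0.22 e on C3 at the transition state. On partner B, C2 has -0.02 e on C2 at the reactant end of the path and -0.04 e on C2 at the transition state. Its neighbour C4 has -0.25 e on C4 at the reactant end of the path and -0.27 e on C4 at the transition state.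

That leaves the energies, and unless something else is named, an energy here is an electronic energy at ωB97M-V/def2-TZVP on geometries from B3LYP-D3(BJ)/def2-SVP in the gas phase and a barrier is counted from the complex of the two partners. What does it take to bend the two partners into the shapes they have at the saddle point? The electronic distortion energy of partner A at B3LYP-D3(BJ)/def2-SVP in the gas phase, 10.3 kcal/mol, is larger than that of partner B, 6.8 kcal/mol. Set against this stands an electronic interaction energy of -10.2 kcal/mol between the two distorted partners at the transition state at B3LYP-D3(BJ)/def2-SVP in the gas phase.

What does the whole step give? The two ends of the path are joined by a -91.2 kcal/mol reaction energy in electronic energy between the minima at the two ends of the path at ωB97M-V/def2-TZVP//B3LYP-D3(BJ)/def2-SVP in the gas phase.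

How high is the pass between them? One figure is a barrier of 7.0 kcal/mol in electronic energy above the separated molecules at B3LYP-D3(BJ)/def2-SVP in the gas phase. The step also has a barrier of 13.2 kcal/mol in electronic energy above the complex of the two partners at ωB97M-V/def2-TZVP//B3LYP-D3(BJ)/def2-SVP in the gas phase. The blind forecast of 11.0 kcal/mol for the barrier in electronic energy above the complex of the two partners at ωB97M-V/def2-TZVP//B3LYP-D3(BJ)/def2-SVP in the gas phase was 2.2 kcal/mol too low.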